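Start with the groups that sit on the reacting atoms, and read them off this drawing: `CO[B:7](OC)[CH2:4]/[CH:1]=[CH:9]\C.FC(F)[CH:8]=[O:5]>>CO[B:7](OC)[O:5][C@@H:8](C(F)F)[C@H:9](C)[CH:1]=[CH2:4]`. As drawn, from left to right, this step is an allylboration of an aldehyde.

What stands on boron? B7 carries two methoxy groups and the methylene carbon C4. From C4 the chain runs on to C1, C1 is double-bonded to C9, and C9 carries a methyl group and one hydrogen. And the other molecule? C8 is the carbonyl carbon, double-bonded to O5, and it carries one hydrogen and a difluoromethyl group.

Which bonds have to change? Two bonds form: C9-C8 joins the two carbon skeletons, and B7-O5 ties boron to the carbonyl oxygen. One bond breaks: C4-B7 is lost, and boron parts from the carbon chain it came in on. Three further bonds change their order. C1-C4 rises to a double bond, C9-C1 drops to a single bond, and O5-C8 drops to a single bond.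

Where do these atoms meet? At the saddle point of this step, B7, C4, C1, C9, C8 and O5 form a ring of six atoms, and the calculation finds that ring in a boat shape.

And what is new in the product? C1 and C4 now make a vinyl group on C9, C8 and C9 are two neighbouring stereocentres, and boron is bound to three oxygens, O5 among them.

Both barriers are electronic energies in the gas phase, counted from the complex of the two partners, on geometries from B3LYP-D3(BJ)/def2-SVP. From the separated molecules this step's barrier at B3LYP-D3(BJ)/def2-SVP reads 0.2 kcal/mol; they first bind to a complex 9.1 kcal/mol below them, and from that complex the barriers here are counted. One caution: in a basis of this size each partner borrows the other's basis functions once the two are close, which lowers the complex and the transition state by a few kcal/mol against the separated molecules (basis-set superposition). +3.0 kcal/mol: by so much this step's barrier moves from B3LYP-D3(BJ)/def2-SVP, 9.3 kcal/mol, to ωB97M-V/def2-TZVP, 12.3 kcal/mol. Over 112 steps of the class, computed alike, that change has a median of +3.5 kcal/mol; its middle eight tenths run from +2.6 kcal/mol to +4.8 kcal/mol: this step lies inside that span. In eight of ten or more of these steps the class's median, added to the barrier at B3LYP-D3(BJ)/def2-SVP, gave the barrier at ωB97M-V/def2-TZVP to within 1.3 kcal/mol: on a next step of the class computed alike allow for that much. For this step too the sum came within the allowance: 12.8 kcal/mol, 0.5 kcal/mol from its barrier at ωB97M-V/def2-TZVP; with nothing added the two barriers lie 3.0 kcal/mol apart; this step is itself among the 112 steps counted.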